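The reaction as drawn is `O=c1o[c:7](C(F)(F)F)[cH:2][cH:5][cH:9]1.CS[C:4]#[CH:3]>>CS[C:4]1=[CH:3][C@@H:9]2C(=O)O[C@@:7]1(C(F)(F)F)[CH:2]=[CH:5]2`. The step drawn here, read from left to right, is a Diels-Alder reaction of a 2-pyrone with an alkyne. In the pyrone, C7 carries the trifluoromethyl group and is bonded to the ring oxygen, whereas C9 carries a hydrogen and is bonded to the carbonyl carbon of the lactone. C2 and C5, each with one hydrogen, link these two atoms, and the six-membered ring as drawn holds five carbons and one oxygen. In the alkyne, C4 carries the methylthio group through its sulfur atom, and C3 is the terminal carbon with one hydrogen. The reacting ends are thus C7 and C9 of the pyrone and C4 and C3 of the alkyne. The labels pair them: C9 meets the hydrogen-bearing end C3, and C7 meets the sulfur-bearing end C4. The carbon with the trifluoromethyl group is therefore joined to the carbon with the methylthio group. Two bonds form, C9-C3 and C7-C4. The pyrone ring is read here with double bonds at C2-C7 and C9-C5. C2-C7 drops to a single bond, C9-C5 drops to a single bond, and C5-C2 rises to a double bond. C3-C4 drops from a triple to a double bond. The product is bicyclic: a new six-membered carbocycle of C7, C2, C5, C9, C3 and C4 carries the lactone link between C9 and C7. C7 now bears the trifluoromethyl group, the ring oxygen, C2 and C4, and C9 bears a hydrogen, the carbonyl carbon, C5 and C3. In this class two molecules meet at the saddle point; level, geometries and harmonic frequencies: B3LYP-D3(BJ)/def2-SVP, gas phase; both barriers count from the separated molecules. The energy that vibrations keep at absolute zero, the zero-point energy, differs between starting point and saddle point: that difference is added. A correction of +0.4 kcal/mol leads from 17.5 kcal/mol in electronic energy to 17.9 kcal/mol with zero-point energy. In the 157 reactions counted for this class the median correction is +0.7 kcal/mol, four in five from +0.5 kcal/mol to +1.0 kcal/mol. What to try on a further reaction of the class: add 0.7 kcal/mol, allow a margin of 0.3 kcal/mol; at least four cases in five stayed inside that. Here: 18.2 kcal/mol by the sum, 17.9 kcal/mol by the calculation: 0.3 kcal/mol apart, inside the margin.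

How often such an estimate holds was counted on some computed cases of the class; for further cases it may hold less often.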